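In `C[Si](C)(C)C[C:7]1=[CH:9][CH2:1][O:2][C:6](=O)[CH2:5]1>>C[Si](C)(C)C[C:7]([CH:9]=[CH2:1])=[CH2:5].O=[C:6]=[O:2]`, the bonds C5-C6 and C1-O2 have to break, and the bonds C5-C7, C9-C1, O2-C6 and C7-C9 have to change order. As drawn, from left to right, this step is a retro-hetero-Diels-Alder loss of carbon dioxide from a 3,6-dihydro-2-pyranone to a diene. The reactant `C[Si](C)(C)C[C:7]1=[CH:9][CH2:1][O:2][C:6](=O)[CH2:5]1` is a six-membered ring of five carbon atoms and one oxygen atom. Going round the ring from that oxygen, O2 is bonded to the carbonyl carbon C6, C6 to the methylene carbon C5, C5 to C7, C7 by a double bond to C9, C9 to the methylene carbon C1, and C1 back to O2. O2 and C6 thus belong to a cyclic ester, and C6 bears a carbonyl oxygen outside the ring. C7 bears a trimethylsilylmethyl group, a methylene carbon attached to a silicon atom with three methyl groups, and no hydrogen. C9 bears one hydrogen, and C1 and C5 bear two hydrogens each. The bonds C5-C6 and C1-O2 divide the ring into two fragments: O2 with C6, and a chain of four carbon atoms, C5, C7, C9 and C1. The chain is the diene `[CH2:1]=[CH:9][C:7](=[CH2:5])C[Si](C)(C)C`: C5-C7 rises to a double bond, C9-C1 rises to a double bond, and C7-C9 drops to a single bond, so C5 and C1 are terminal methylene carbons and C7 keeps the trimethylsilylmethyl group. In the other fragment O2-C6 rises to a double bond, and C6 bears two doubly bonded oxygen atoms in carbon dioxide `O=C=O`. Counted from the reactant at its lowest located minimum; in this class one molecule passes through the saddle point; all at B3LYP-D3(BJ)/def2-SVP, geometries and harmonic frequencies too, as an ideal gas at 298.15 K and 1 atm. A Gibbs free energy of activation adds to the electronic barrier the changes in zero-point energy, thermal enthalpy and, times minus the temperature, entropy. This reaction's barrier: 32.7 kcal/mol in electronic energy, 31.3 kcal/mol in free energy; the correction is -1.4 kcal/mol. In the 491 reactions counted for this class the median correction is -2.2 kcal/mol, four in five from -2.9 kcal/mol to -1.4 kcal/mol; here it lies at the upper end of that range. Taking 2.2 kcal/mol off the electronic barrier of each of these reactions gave the one in free energy to within 0.8 kcal/mol in at least four cases in five: the margin to keep. 32.7 kcal/mol less 2.2 kcal/mol leaves 30.5 kcal/mol; computed: 31.3 kcal/mol; the gap, 0.8 kcal/mol, lies inside the margin.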